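Question: for the step `[H]/N=[CH:1]\[C:4]#C.C[C:7](N)=[O:9]>>[H]/N=[CH:1]\[O:9][C@:7](C)(N)[C:4]#C`, how high is the barrier, how long are the changing carbon-carbon bonds at the saddle point, and where on the path does that saddle point lie?

On seeing the structures, the forecaster pictured a four-centre exchange in which a carbon-carbon single bond adds across a carbonyl group. The forecaster reasoned that the four reacting atoms would have to gather in one ring. It reasoned that such a geometry should be costly when no metal helps. The bond to be cut joins the imine carbon to an alkyne carbon, and the forecaster judged that this bond should be hard to cut. The forecaster thought that the nitrogen lone pair of the amide would leave the carbonyl carbon a poor target for the incoming alkynyl carbon. The imine carbon was expected to offer the amide oxygen only a limited reward. The forecaster concluded that the barrier should therefore be very high. The forecaster assumed that the product would not win back the conjugation given up by the amide, so that the step should cost energy overall. The forecaster inferred that the saddle point should lie toward the product side. At that point it expected the old carbon-carbon bond to be considerably stretched, and it expected the new carbon-carbon bond to be largely in place though not yet contracted.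

Now the structures themselves. To name the molecules, partner A is `[H]/N=[CH:1]\[C:4]#C`, which bears C1 and C4, and partner B is `C[C:7](N)=[O:9]`, which bears C7 and O9. As drawn, C1-C4 breaks, C7-C4 forms and O9-C1 forms, while C7-O9 drops to a single bond. The ethynyl group thus moves from C1 to C7, and O9 takes its place on C1. The reacting atoms C1, C4, C7 and O9 form a ring of four atoms at the transition state.

The geometry comes before the energy. The bond that must go begins with a C1-C4 distance of 1.44 Å at the reactant end of the path, and the optimised saddle point has a C1-C4 distance of 1.91 Å at the transition state. On this length, the forecast of 2.15 Å for C1-C4 was 0.24 Å too long. The bond that carries the ethynyl group to its new carbon shows a C7-C4 distance of 2.21 Å, against a C7-C4 distance of 1.48 Å at the product end of the path. The blind forecast of 2.05 Å for C7-C4 at the transition state was 0.16 Å too short. For the oxygen contact the same structure has an O9-C1 distance of 1.61 Å.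

The energy is the next question, and a convention is needed for it: unless something else is named, an energy here is an electronic energy at ωB97M-V/def2-TZVP on geometries from B3LYP-D3(BJ)/def2-SVP in the gas phase, and a barrier is counted from the complex of the two partners. Two other functionals serve as a check on the same geometries: one yields a barrier in electronic energy above the complex of the two partners at B3LYP-D3(BJ)/def2-SVP in the gas phase that comes to 76.6 kcal/mol. The other yields a barrier in electronic energy above the complex of the two partners at M06-2X/def2-TZVP//B3LYP-D3(BJ)/def2-SVP in the gas phase that comes to 77.4 kcal/mol. The climb to the four-membered saddle point is found as a barrier in electronic energy above the complex of the two partners at ωB97M-V/def2-TZVP//B3LYP-D3(BJ)/def2-SVP in the gas phase that comes to 78.0 kcal/mol. Set against that value, the blind forecast of 58.0 kcal/mol for the barrier in electronic energy above the complex of the two partners at ωB97M-V/def2-TZVP//B3LYP-D3(BJ)/def2-SVP in the gas phase was 20.0 kcal/mol too low. Across the whole step the computed path has a reaction energy in electronic energy between the minima at the two ends of the path at ωB97M-V/def2-TZVP//B3LYP-D3(BJ)/def2-SVP in the gas phase that comes to 9.0 kcal/mol.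

What remains is the place of the saddle point on the path, and this is read from bond orders; the charges are IAO charges and the bond orders are of Wiberg's kind, in the IAO basis, at B3LYP-D3(BJ)/def2-SVP. For the oxygen-carbon contact, O9-C1 has covered 58% of the way to its product bond order at the transition state. For the old carbon-carbon bond, C1-C4 has covered 55% of the way to its product bond order, and for the new carbon-carbon bond, C7-C4 has covered 21% of the way to its product bond order. Over the set, the three forming and breaking bonds have made 45% of their change in bond order on average. Concerning the position, the blind forecast that the transition state would be late does not hold: the transition state is central.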